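In `C[C:3](C)=[C:6]=O`, two methyl groups sit on C3, and C3 is doubly bonded to the ketene carbon C6, which carries an oxygen. In `O=[C:1]=[CH2:8]`, the methylene end C8 bears two hydrogens and is doubly bonded to the ketene carbon C1, which also carries an oxygen. The step as drawn is `O=[C:1]=[CH2:8].C[C:3](C)=[C:6]=O>>C[C:3]1(C)[C:1](=O)[CH2:8][C:6]1=O`. The step drawn here, read from left to right, is a [2+2] cycloaddition of two ketenes to a cyclobutane-1,3-dione. Two bonds form between the molecules: C8-C6 forms between the methylene end of one and the ketene carbon of the other, and C1-C3 forms between the remaining ketene carbon and the carbon with the methyl groups. C8-C1 drops to a single bond, and C3-C6 drops to a single bond. In the new four-membered ring, C1 and C6 are carbonyl carbons, C3 is quaternary and C8 is a methylene group. Gas phase, electronic energies, barriers from the separated molecules; the geometries come from B3LYP-D3(BJ)/def2-SVP. From B3LYP/def2-SVP to B3LYP-D3(BJ)/def2-SVP this step's barrier goes from 23.5 kcal/mol to 18.2 kcal/mol: by -5.3 kcal/mol. The class's own record, 50 steps computed alike: a median move of -6.7 kcal/mol, eight of ten from -8.0 kcal/mol to -5.1 kcal/mol: this step lies inside that span. For a next step computed alike expect the barrier at B3LYP-D3(BJ)/def2-SVP within 1.6 kcal/mol of its barrier at B3LYP/def2-SVP plus the class's median: of the steps counted, eight of ten or more bear that out. Two distances for this step: 5.3 kcal/mol between its barriers at B3LYP/def2-SVP and at B3LYP-D3(BJ)/def2-SVP as they stand, 1.4 kcal/mol once the median is added (16.8 kcal/mol): the latter is within the allowance. This step is itself among the 50 steps counted.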